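`NC[NH:5][C:8](=O)[CH3:4]`

Which bonds have to be made and broken among C4, H5, N5 and C8? Write the step down and read it: `NC[NH:5][C:8](=O)[CH3:4]>>NC[N:5]=[C:8]=O.[CH4:4]`. The steps of one class all share one pattern of changing bonds between the same elements; in this step a carbon-hydrogen bond forms, a carbon-carbon bond breaks, a hydrogen-nitrogen bond breaks and a carbon-nitrogen single bond becomes a double bond; the members are steps that start from one molecule, taken from two public data sets and computed anew. Membership goes by the changing bonds and by which of them share an atom, not by what else the molecule bears; the largest member has 9 non-hydrogen atoms.

Start with the reactant, `[CH3:4][C:8](=O)[NH:5]CN`. What is it? An amide: C8 is the carbonyl carbon, with its oxygen doubly bonded, the methyl carbon C4 on one side and the nitrogen N5 on the other. What does N5 carry? Three things: C8, the hydrogen H5 and a methylene carbon, and that methylene carbon bears a terminal amino group. C4 carries three hydrogens besides its bond to C8.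

Now keep your eye on H5. You see that C4-H5 forms, joining a hydrogen that starts on nitrogen to the methyl carbon, and that N5-H5 breaks. C4-C8 breaks as well. And N5-C8? It rises to a double bond. Where do the reacting atoms stand at the saddle point? They form a ring of four atoms, running C4, C8, N5, H5 and back to C4.

What comes out? Two molecules. One, `NC[N:5]=[C:8]=O`, is an isocyanate: C8 now has double bonds to N5 and to its oxygen, and N5 now bears the methylene carbon and C8. The other, `[CH4:4]`, is methane, with four hydrogens on C4.

In this class one molecule passes through the saddle point; level, geometries and harmonic frequencies: B3LYP-D3(BJ)/def2-SVP; an ideal gas, 298.15 K, 1 atm; barriers count from the minimum at the reactant end of the path. To the electronic barrier are added the changes in zero-point energy and thermal enthalpy and the entropy term, which is minus the temperature times the change in entropy. This step has an electronic barrier of 84.0 kcal/mol; in free energy it stands at 78.6 kcal/mol: a correction of -5.4 kcal/mol. Over 163 counted steps of the class: a median correction of -5.2 kcal/mol, -7.4 kcal/mol to -3.5 kcal/mol for four in five; this step's correction lies inside that range. With 5.2 kcal/mol taken off, the electronic barrier met the barrier in free energy within 2.2 kcal/mol in at least four of five counted steps; the same serves for a further step of the class. Applied here the rule yields 78.8 kcal/mol, the calculation 78.6 kcal/mol; that leaves 0.2 kcal/mol, which is inside the margin.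

How often such an estimate holds was counted on some computed cases of the class; for further cases it may hold less often.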